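Let us begin with what the two paths have in common, and that is everything they start from. In `[CH2:8]=[S+:3][O-:7]`, the atoms C8, S3 and O7 form a chain, with a formal positive charge on S3 and a formal negative charge on O7. In `c1coc(C[C:6]#[CH:9])n1`, C6 and C9 are joined by a triple bond. C6 carries the methylene group that links it to the five-membered ring, and C9 carries a hydrogen.

What has to happen to this pair? The two ends of the chain, C8 and O7, each take one alkyne carbon. Two bonds form in either case, C8-S3 drops to a single bond, and the triple bond becomes a double bond. The product is a new five-membered ring with S3 and O7 side by side.

So where is the fork? It lies in which end takes which carbon. On the substituted carbon at oxygen path, drawn as `[CH2:8]=[S+:3][O-:7].c1coc(C[C:6]#[CH:9])n1>>c1coc(C[C:6]2=[CH:9][CH2:8][S:3][O:7]2)n1`, C8-C9 forms and O7-C6 forms. You arrive at `[CH:9]1=[C:6](Cc2ncco2)[O:7][S:3][CH2:8]1`, where the carbon bearing the side chain is bonded to O7. On the substituted carbon at carbon path, drawn as `[CH2:8]=[S+:3][O-:7].c1coc(C[C:6]#[CH:9])n1>>c1coc(C[C:6]2=[CH:9][O:7][S:3][CH2:8]2)n1`, C8-C6 forms and O7-C9 forms. You arrive at `[CH:9]1=[C:6](Cc2ncco2)[CH2:8][S:3][O:7]1`, where that same carbon is bonded to C8.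

That leaves you with two open questions. How high is each barrier? And where do the two transition states differ?

We need one convention for the atoms and bonds: charges are IAO charges and bond orders are Wiberg bond orders in the IAO basis, at B3LYP-D3(BJ)/def2-SVP. Now walk each path up to its saddle point, where the reacting atoms form a ring of five atoms. What do the new bonds look like there? The optimised structure has lengths of 2.13 Å for C8-C9 and 2.32 Å for O7-C6 at the transition state of the substituted carbon at oxygen path. On the rival path, the structure has lengths of 2.20 Å for C8-C6 and 2.18 Å for O7-C9 at the transition state of the substituted carbon at carbon path. And how far along the path do these structures stand? The transition state is early in both paths.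

Next come the heights, and for these you need one more convention: energies are given in electronic energy at ωB97M-V/def2-TZVP//B3LYP-D3(BJ)/def2-SVP in the gas phase and a barrier is counted from the separated molecules, unless something else is named. How do the two barriers compare? In the calculation, from the substituted carbon at oxygen path to the substituted carbon at carbon path the barrier in electronic energy above the separated molecules at ωB97M-V/def2-TZVP//B3LYP-D3(BJ)/def2-SVP in the gas phase goes up by 2.3 kcal/mol, from 19.8 kcal/mol to 22.1 kcal/mol. That brings us to the verdict: the substituted carbon at oxygen path is favoured over the substituted carbon at carbon path, of the paths computed.

Where do the two saddle points differ? Look at the charges, starting with C8, the carbon end of the chain: the charge on C8 at the transition state of the substituted carbon at oxygen path, -0.44 e, and that at the transition state of the substituted carbon at carbon path, -0.45 e, are about the same. Then take O7, the other end: the charge on O7 at the transition state of the substituted carbon at oxygen path, -0.74 e, is more negative than that at the transition state of the substituted carbon at carbon path, -0.70 e. What about the alkyne carbons? The computed structure has C6 with a charge of 0.05 e at the transition state of the substituted carbon at oxygen path beside C9 with a charge of -0.24 e. Its rival has C6 with a charge of -0.07 e at the transition state of the substituted carbon at carbon path beside C9 with a charge of -0.13 e.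

And the two rings at the end of the paths? Here the calculation tells you that the reaction energy in electronic energy between the separate, relaxed molecules of the two sides at ωB97M-V/def2-TZVP//B3LYP-D3(BJ)/def2-SVP in the gas phase on the substituted carbon at carbon path, -53.2 kcal/mol, is higher than that on the substituted carbon at oxygen path, -55.0 kcal/mol. Finally, how far does the gap hang on the method? Set this pair beside the barriers you have already seen: the barrier in electronic energy above the separated molecules at B3LYP-D3(BJ)/def2-SVP in the gas phase on the substituted carbon at carbon path, 11.4 kcal/mol, is higher than that on the substituted carbon at oxygen path, 9.9 kcal/mol.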